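Here is our case on the board, and you read it from left to right: `c12[nH]c(NC(NCC)=O)nc1cc(c(c2-n1nccc1)F)-c1ccc(nc1)[C@H:7]([CH2:3]C)[O:8][C:2](=[O:4])C>>[nH]1c(nc2cc(c(F)c(-n3nccc3)c21)-c1ccc(nc1)/[CH:7]=[CH:3]\C)NC(NCC)=O.[OH:4][C:2](=[O:8])C`. This is a loss of acetic acid from an acetate.

The forecaster pictured O4 reaching back to take H3 from C3. You can read off the drawing what has to change. In the reactant C7 bears O8, a pyridine ring and C3, while C3 bears H3 and a methyl group. O4-H3 forms, C7-O8 breaks and C3-H3 breaks. C2-O4 falls to a single bond, O8-C2 becomes a double bond and C7-C3 gains double-bond character.

What height of barrier would someone expect from the structures alone? The forecaster reasoned that C7 would carry partial positive charge at the saddle point. It reasoned that the acetate unit would carry partial negative charge. A secondary and benzylic-like C7 should lower the barrier compared with a simple primary ester. The forecaster argued that the pyridine ring would stabilise the positive charge less than a phenyl ring would. Conjugation of the new alkene with the ring should help a little. The forecaster expected a small penalty for the cis alkene. The forecaster judged that entropy would give little relief to a tight cyclic transition state.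

And the lengths? The forecaster reasoned that cleavage of C7-O8 should run ahead of the hydrogen transfer. That bond should therefore be strongly stretched at the saddle point. The forecaster pictured H3 in flight between C3 and O4, somewhat nearer to being transferred. It argued that a strongly basic acetate-like oxygen should pull H3 in.

Now let us turn to the calculation. Behind the coordinates and energies stands OrbMol v2 (a neural network potential). The potential aims to copy ωB97M-V/def2-TZVPD. Each electronic energy carries a correction from a small network trained on similar steps at the potential's target DFT level. Values are gas-phase free energy (low modes treated after Grimme, 298 K, 1 atm), measured from the minimum on the reactant side.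

How high does the barrier lie? You are looking at a 47.9 kcal/mol barrier. The blind forecast of 42.0 kcal/mol for the barrier turned out 5.9 kcal/mol too low. And the energy of the whole step? Next comes a 6.7 kcal/mol reaction energy, between the path's two minima, where the products stay together as one complex. The path was followed from a single initial conformer.

Now for the bonds themselves. Bond orders are Wiberg values, from GFN2-xTB. How far has each bond come? Around H3 and O8 you find a bond order of 0.28 for O4-H3 at the saddle, a bond order of 0.25 for C7-O8 and a bond order of 0.52 for C3-H3. The remaining three bonds show a bond order of 1.43 for C2-O4, a bond order of 1.48 for O8-C2 and a bond order of 1.35 for C7-C3.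

What do the distances say? For the bond that H3 gives up, you find C3-H3 at 1.09 Å at the reactant end and C3-H3 at 1.25 Å in the transition structure. What about the departing oxygen? The optimised structures have a C7-O8 separation of 1.44 Å at the path's reactant end and C7-O8 at 2.10 Å in the transition state. The guess of 2.20 Å for C7-O8 proved 0.10 Å too long. And the new partner of H3? Here you read O4-H3 at 0.98 Å at the end of the path and O4-H3 at 1.41 Å in the transition structure. The guess of 1.28 Å for O4-H3 ended up 0.13 Å too short. The correction enters the electronic energy only, and the thermal terms are the potential's own.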